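Student: When the methyl group on oxygen is handed over to the imine nitrogen, how high is the barrier, and what does the transition state look like?

Tutor: Let me begin with somebody who had only the drawings and no numbers. The forecaster pictured the methyl group caught between oxygen and nitrogen inside a small ring. It reasoned that the migrating carbon would have to flatten and invert while its two heteroatom neighbours stood at an angle that a methyl transfer should dislike, though it was mistaken about the need to invert, since such a front-side substitution normally goes with retention. The forecaster argued that the pi bond of the imine would have to give way in the same motion, and it expected no stabilisation of charge to ease that. The forecaster thought the neighbouring nitrogen lone pair would help the oxygen somewhat as a nucleophile. From all this a costly barrier was expected, and the forecaster guessed a value for it. The forecaster judged that the product should be only moderately lower in energy than the reactants, so the transition state should lie near the middle of the coordinate. On geometry, the forecaster reasoned that the oxygen would start the event as the nucleophile, so its new bond to the imine carbon should be fairly advanced. The forecaster pictured the methyl carbon roughly midway between oxygen and nitrogen, and it expected the new bond to nitrogen to be somewhat long.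

Now to the structures themselves. The whole change is `[NH:1]=[CH2:4].CN[O:9][CH3:5]>>CN[O:9][CH2:4][NH:1][CH3:5]`. To fix the names, partner A is `CN[O:9][CH3:5]`, which bears C5 and O9, and partner B is `[CH2:4]=[NH:1]`, which bears N1 and C4. Reading the drawings, C5-N1 forms, C4-O9 forms, and C5-O9 breaks, while C4-N1 drops to a single bond. The four reacting atoms N1, C4, O9 and C5 close a ring of four atoms at the transition state. In the calculation, the path has a single stage.

What are the distances at the saddle point? Take the methyl carbon and the nitrogen that receives it. The optimised structure has C5-N1 at 2.09 Å at the transition state, against C5-N1 at 1.46 Å at the product end of the path. The blind forecast of 2.10 Å for C5-N1 at the transition state is 0.01 Å longer than the calculated value and counts as a hit.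

Then the oxygen and the imine carbon. Here the saddle point shows C4-O9 at 2.01 Å, a contact that ends as C4-O9 at 1.44 Å at the product end of the path. On this second distance, the blind forecast of 1.85 Å for C4-O9 at the transition state is 0.16 Å shorter than the calculated value.

The bond that is given up deserves a look as well. It starts as C5-O9 at 1.41 Å at the reactant end of the path and is found as C5-O9 at 2.11 Å at the transition state. Setting the two contacts of O9 side by side, C5-O9 at the transition state, 2.11 Å, is longer than C4-O9, 2.01 Å.

How far has each bond come? A word on terms: by bond order is meant the Wiberg bond order in the IAO basis, by charge the IAO charge. For the methyl transfer, C5-N1 has covered 43% of the way to its product bond order at the transition state, and C5-O9 has covered 58% of the way to its product bond order. For the oxygen's new bond, C4-O9 has covered 36% of the way to its product bond order. The imine bond is found with a bond order of 1.60 for C4-N1. Over the set, on average the three forming and breaking bonds stand at 46% of their change in bond order. As for where the saddle point stands on the way, the blind forecast that the transition state would be central holds: the transition state is central.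

What does it cost to bring each molecule into the shape it has there? Energies need a convention: barriers are counted from the complex of the two partners; unless something else is named they are given in electronic energy, in the gas phase, at B3LYP-D3(BJ)/def2-SVP. Splitting the climb between the two molecules, the 68.5 kcal/mol of electronic energy to distort partner A, the 2.7 kcal/mol of electronic energy to distort partner B and the electronic interaction energy of -7.3 kcal/mol between them add up to the barrier of 63.9 kcal/mol in electronic energy above the separated molecules at B3LYP-D3(BJ)/def2-SVP in the gas phase. Little charge passes between them, because partner A has taken up 0.04 e of charge at the transition state.

How does the barrier depend on the functional? With the same geometries, one functional yields a barrier of 78.8 kcal/mol in electronic energy above the complex of the two partners at M06-2X/def2-TZVP//B3LYP-D3(BJ)/def2-SVP in the gas phase. Another yields a barrier of 76.2 kcal/mol in electronic energy above the complex of the two partners at ωB97M-V/def2-TZVP//B3LYP-D3(BJ)/def2-SVP in the gas phase. The product side lies at a reaction energy of -17.3 kcal/mol in electronic energy between the minima at the two ends of the path at B3LYP-D3(BJ)/def2-SVP in the gas phase. Finally, the value your question was after, counted from the complex, is a barrier of 67.9 kcal/mol in electronic energy above the complex of the two partners at B3LYP-D3(BJ)/def2-SVP in the gas phase. Keep basis-set superposition in mind: with a double-zeta basis, partners that sit close use each other's basis functions, so the complex and the saddle point both come out a few kcal/mol too low relative to the separated molecules. Regarding the height of the climb, the blind forecast of 42.0 kcal/mol for the barrier in electronic energy above the complex of the two partners at B3LYP-D3(BJ)/def2-SVP in the gas phase lies 25.9 kcal/mol under the calculated value.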